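`CC(C)/[CH:2]=[S+:6]/[O-:3].C[C:4](C(F)(F)F)=[CH2:5]>>CC(C)[C@@H:2]1[S:6][O:3][CH2:5][C@@:4]1(C)C(F)(F)F`

`CC(C)/[CH:2]=[S+:6]/[O-:3].C[C:4](C1CC1)=[CH2:5]>>CC(C)[C@@H:2]1[S:6][O:3][CH2:5][C@@:4]1(C)C1CC1`

The two reactions drawn here belong to one class: read from left to right, each is a 1,3-dipolar cycloaddition of a sulfine (a thiocarbonyl oxide) to an alkene.

The single change between the two structures is the group on C4: the trifluoromethyl member carries a trifluoromethyl group there, a carbon bearing three fluorine atoms, and the cyclopropyl member carries a cyclopropyl group, a three-membered carbon ring attached through one of its carbons. The sulfine is the same molecule in both members. Its C2 holds an isopropyl group and a hydrogen and is doubly bonded to S6, which carries a formal positive charge; S6 is singly bonded to O3, which carries a formal negative charge. In each alkene, C4 holds a methyl group and the varied group and is doubly bonded to C5, a methylene end. Two new bonds form in both reactions: C2-C4 and O3-C5. The C2-S6 double bond drops to a single bond, and the C4-C5 double bond drops to a single bond. The varied group stands directly on C4, an atom that gains a bond. Each product is a saturated ring of five atoms, running C2, S6, O3, C5, C4, with the isopropyl group on C2 and the methyl group and the varied group on C4.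

The barriers are told in electronic energy, in the gas phase; the energies at both levels rest on the geometries optimised at B3LYP-D3(BJ)/def2-SVP; both members' barriers are counted from the separated molecules; a gap is called only where it is larger than 1.0 kcal/mol.

The trifluoromethyl member's barrier stands at 8.5 kcal/mol and the cyclopropyl member's at 11.8 kcal/mol at B3LYP-D3(BJ)/def2-SVP; the gap is 3.3 kcal/mol, and the lower barrier is the trifluoromethyl member's.

At B3LYP-D3(BJ)/def2-TZVP the calculation gives 19.4 kcal/mol for the trifluoromethyl member and 21.2 kcal/mol for the cyclopropyl member, a gap of 1.8 kcal/mol with the trifluoromethyl member as the lower.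

With the change of level the trifluoromethyl member's barrier moves by +10.9 kcal/mol and the cyclopropyl member's by +9.4 kcal/mol; the gap, the cyclopropyl member's barrier less the trifluoromethyl member's, goes from +3.3 kcal/mol to +1.8 kcal/mol: a move of 1.5 kcal/mol.

Taking the counted pairs of the class together, 436 pairs of 356 reactions, barriers move by 9.1 kcal/mol in the median, gaps by 0.9 kcal/mol, each taken without its sign; in eight of ten pairs the gap moves by 1.5 kcal/mol at most; 297 of the pairs have a gap that is called at B3LYP-D3(BJ)/def2-SVP: at B3LYP-D3(BJ)/def2-TZVP the order is kept in 243 of these, turned round in none and too close to call in 54; this pair is among those counted.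

If a further pair of this class is in question, the gap at B3LYP-D3(BJ)/def2-SVP carries over to B3LYP-D3(BJ)/def2-TZVP as it is, within 1.5 kcal/mol in eight cases of ten; a single barrier is another matter: its median move, 9.1 kcal/mol, is at least twice the gap's, 0.9 kcal/mol; how true either level is lies outside these numbers.

This pair's own move of the gap, 1.5 kcal/mol, lies within the 1.5 kcal/mol of eight in ten; the pair's order holds: the trifluoromethyl member has the lower barrier at B3LYP-D3(BJ)/def2-SVP and at B3LYP-D3(BJ)/def2-TZVP.

How often such an estimate holds was counted on some computed cases of the class; for further cases it may hold less often.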